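Which groups sit on or next to the reacting atoms? The step as drawn is `COC(=O)[C:9]1=[CH:5][C@@H:11]2[O:4][C:7](=O)[C@H:6]1[CH:3]=[C:8]2C(C)=O>>COC(=O)[c:9]1[cH:5][cH:11][c:8](C(C)=O)[cH:3][cH:6]1.O=[C:7]=[O:4]`. The ester group stands on C9 and the acetyl group on C8. C9 is joined to C6 and C8 to C11, so each group sits next to a reacting atom. C6 and C11 are bridged by C7 and O4, and C7 also carries the carbonyl oxygen. What has to go? C6-C7 and C11-O4 break, and C7 and O4 leave as carbon dioxide. The carbons C9, C5, C11, C8, C3 and C6 end up in the benzene ring of `COC(=O)c1ccc(C(C)=O)cc1`.

The step drawn here, read from left to right, is a retro-Diels-Alder loss of carbon dioxide from the bicyclic adduct of a 2-pyrone and an alkyne.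

The forecaster reasoned that the benzene ring and carbon dioxide should both favour the products. It reasoned that the loss of the bicyclic cage should push the same way. The forecaster expected a strongly negative reaction energy. The forecaster thought that the forming ring would already lower the barrier at the saddle point. The ester and acetyl groups should give slight further help.

How high is the climb, and in what measure? Before any figure: what follows is electronic energy at ωB97M-V/def2-TZVP on geometries from B3LYP-D3(BJ)/def2-SVP in the gas phase wherever nothing else is named, with each barrier counted from the reactant at its lowest located minimum. The saddle point stands at a barrier in electronic energy above the reactant at its lowest located minimum at ωB97M-V/def2-TZVP//B3LYP-D3(BJ)/def2-SVP in the gas phase that comes to 21.8 kcal/mol. The blind forecast of 26.0 kcal/mol for the barrier in electronic energy above the reactant at its lowest located minimum at ωB97M-V/def2-TZVP//B3LYP-D3(BJ)/def2-SVP in the gas phase lies 4.2 kcal/mol over the calculated value.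

Is bare electronic energy the right measure? Zero-point energy is the energy of vibration that every molecule keeps even in its lowest state. With that term counted in, the calculation has a barrier in electronic energy with zero-point energy above the reactant at its lowest located minimum at ωB97M-V/def2-TZVP//B3LYP-D3(BJ)/def2-SVP in the gas phase that comes to 20.0 kcal/mol.

What does enthalpy say? Next comes a barrier in enthalpy above the reactant at its lowest located minimum at ωB97M-V/def2-TZVP//B3LYP-D3(BJ)/def2-SVP in the gas phase that comes to 20.1 kcal/mol.

And free energy, taken in the plain harmonic treatment? Here the calculation arrives at a barrier in free energy (harmonic, 1 atm) above the reactant at its lowest located minimum at ωB97M-V/def2-TZVP//B3LYP-D3(BJ)/def2-SVP in the gas phase that comes to 19.9 kcal/mol. A separate handling of the low modes brings a barrier in free energy (low modes after Grimme, 1 atm) above the reactant at its lowest located minimum at ωB97M-V/def2-TZVP//B3LYP-D3(BJ)/def2-SVP in the gas phase that comes to 20.0 kcal/mol.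

Does the standard state matter? The harmonic treatment on the other standard state yields a barrier in free energy (harmonic, 1 M) above the reactant at its lowest located minimum at ωB97M-V/def2-TZVP//B3LYP-D3(BJ)/def2-SVP in the gas phase that comes to 19.9 kcal/mol. The low-mode treatment on that same state yields a barrier in free energy (low modes after Grimme, 1 M) above the reactant at its lowest located minimum at ωB97M-V/def2-TZVP//B3LYP-D3(BJ)/def2-SVP in the gas phase that comes to 20.0 kcal/mol.

One thing remains to be asked: from where is the climb counted? The minimum at the reactant end of the path is a starting point of its own. From that minimum, the calculation reports a barrier in electronic energy above the minimum at the reactant end of the path at ωB97M-V/def2-TZVP//B3LYP-D3(BJ)/def2-SVP in the gas phase that comes to 18.9 kcal/mol.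

Where does the step lead? The path ends in a -49.2 kcal/mol reaction energy in electronic energy between the minima at the two ends of the path at ωB97M-V/def2-TZVP//B3LYP-D3(BJ)/def2-SVP in the gas phase. The calculation also has a -54.2 kcal/mol reaction energy in electronic energy between the minima at the two ends of the path at B3LYP-D3(BJ)/def2-SVP in the gas phase. The two sides show a -42.9 kcal/mol reaction energy in electronic energy between the separate, relaxed molecules of the two sides at ωB97M-V/def2-TZVP//B3LYP-D3(BJ)/def2-SVP in the gas phase. The blind forecast of -52.0 kcal/mol for the reaction energy in electronic energy between the separate, relaxed molecules of the two sides at ωB97M-V/def2-TZVP//B3LYP-D3(BJ)/def2-SVP in the gas phase lies 9.1 kcal/mol under the calculated value.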